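The bonds to be made and broken can be read off `N[CH:4]=[N+:8]=[N-:7].C=[C:9]=[C:1]=N>>[H]/N=[C:1]1/[C:9](=C)[N:7]=[N:8][CH:4]1N`. Two bonds are new: C9-N7 forms, and C4-C1 forms. As drawn, nothing breaks outright, yet C4-N8 drops to a single bond and C1-C9 drops to a single bond. What does each atom carry? C4 bears the amino group, and N7 is the open end of the chain that starts at C4. C9 bears the methylene end, and C1 bears the nitrogen with its hydrogen. In the product the ring holds C1, C9, N7, N8 and C4, with the methylene end and the nitrogen on C1 outside it.

A barrier for this step is a barrier at some level, so what has to be known next is where the structures came from. The saddle point, where the reacting atoms form a ring of five atoms, and the minima on both sides were optimised at B3LYP-D3(BJ)/def2-SVP in the gas phase. Every other level named here is a single point on those geometries. Two questions are then open. What does a change of level do to the barrier of this step, and in which direction? And what height does each level give?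

Throughout, energies are given in electronic energy at B3LYP-D3(BJ)/def2-SVP in the gas phase, unless something else is named, and a barrier is counted from the separated molecules.

The shifts come first, and the dispersion term inside the geometry's own level is the place to begin. What does that term do here? At B3LYP-D3(BJ)/def2-SVP, in electronic energy, the D3(BJ) dispersion term lowers the barrier, counted from the separated molecules, by 5.9 kcal/mol. The next level to ask about is M06-2X/def2-TZVP. Set against B3LYP-D3(BJ)/def2-SVP, M06-2X/def2-TZVP//B3LYP-D3(BJ)/def2-SVP raises the barrier, counted from the separated molecules, by 6.7 kcal/mol, both in electronic energy in the gas phase. What of ωB97M-V/def2-TZVP? Set against B3LYP-D3(BJ)/def2-SVP, ωB97M-V/def2-TZVP//B3LYP-D3(BJ)/def2-SVP raises the barrier, counted from the separated molecules, by 4.9 kcal/mol, both in electronic energy in the gas phase.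

A shift still leaves the heights themselves unstated, so each one has to be asked for in the same order. The reference for every shift above is an 8.9 kcal/mol barrier in electronic energy above the separated molecules at B3LYP-D3(BJ)/def2-SVP in the gas phase. The single point that belongs to the dispersion term gives a 14.9 kcal/mol barrier in electronic energy above the separated molecules at B3LYP/def2-SVP//B3LYP-D3(BJ)/def2-SVP in the gas phase. The next single point gives a 15.6 kcal/mol barrier in electronic energy above the separated molecules at M06-2X/def2-TZVP//B3LYP-D3(BJ)/def2-SVP in the gas phase. The remaining one gives a 13.8 kcal/mol barrier in electronic energy above the separated molecules at ωB97M-V/def2-TZVP//B3LYP-D3(BJ)/def2-SVP in the gas phase.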